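Notes for later, one molecule, substituents to start with. In `C[C@H:7]1[CH:6]=[C:4](OC(F)(F)F)[CH2:8][C:9](=O)[O:5]1`, C7 carries a methyl group and one hydrogen, and it is the stereocentre as drawn. C4 carries a trifluoromethoxy group, attached through its oxygen. C6 lies between these two carbons and carries one hydrogen. C8 is a methylene group between C4 and the carbonyl carbon C9.

The reactant is a six-membered ring with one oxygen atom in it, and an ester group forms part of that ring. Going round it: O5 is bonded to C7 and to C9, C9 also bears the carbonyl oxygen outside the ring, C9 is bonded to C8, C8 to C4, C4 to C6 by the ring's double bond, and C6 to C7.

The whole change in one line: `C[C@H:7]1[CH:6]=[C:4](OC(F)(F)F)[CH2:8][C:9](=O)[O:5]1>>C/[CH:7]=[CH:6]\[C:4](OC(F)(F)F)=[CH2:8].O=[C:9]=[O:5]`. In this one step the ring comes apart at two places: C8-C9 breaks and C7-O5 breaks. In the same step, C8-C4 rises to a double bond, C6-C7 rises to a double bond, O5-C9 rises to a double bond, and C4-C6 drops to a single bond.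

Two molecules come out. C9 leaves with O5 and the carbonyl oxygen as carbon dioxide, `O=C=O`. C4, C6, C7 and C8 stay in the open-chain diene `[CH2:8]=[C:4](/[CH:6]=[CH:7]\C)OC(F)(F)F`, which reads C8, C4, C6, C7 along its chain. C8 is now its methylene end. The trifluoromethoxy group stays on C4, an inner carbon of the diene. The methyl group stays on C7, at the other end, and the double bond to C7 is drawn in the (Z) form. C7 carries a double bond in the product and is a stereocentre in the reactant alone.

For this reaction's class there is a card, counted over 55 reactions that we computed ourselves; as drawn, each is a retro-hetero-Diels-Alder loss of carbon dioxide from a 3,6-dihydro-2-pyranone to a diene, and each has a path that joins its two ends; all of them are computed here along the path that forms the new stereogenic double bond in the (Z) form, and start from a 3,6-dihydro-2-pyranone with groups at position 6 and on the double bond. At ωB97M-V/def2-TZVP//B3LYP-D3(BJ)/def2-SVP in the gas phase, all energies are electronic; a barrier counts from the minimum at the reactant end of the path. From 42.1 kcal/mol to 50.2 kcal/mol run the middle eight tenths of the card's barriers; the median of all is 46.4 kcal/mol. The card's test on itself: each member is left out in turn and given the median of the others; the mean absolute error is 2.9 kcal/mol, and 31% of the estimates lie within two kcal/mol. Left out in its turn, this reaction is given 46.5 kcal/mol. Computed for this reaction itself, the barrier is 46.2 kcal/mol. Among the card's barriers this one lies inside the span that holds eight of ten. The estimate is 0.3 kcal/mol too high; this miss is smaller than the card's mean error, 2.9 kcal/mol. At the saddle point, for C8-C9 eight of ten of the card's reactions have 1.72 Å to 1.79 Å, the card estimates 1.76 Å, and the calculation gives 1.76 Å; for C7-O5 eight of ten of the card's reactions have 2.19 Å to 2.29 Å, the card estimates 2.25 Å, and the calculation gives 2.24 Å. By how far its bonds have changed, this is a central transition state.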